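`C[NH:8]C.C#[C:7][CH:6](C)C`

Two methyl groups sit on N8 and two on C6, as the reaction is drawn: `C[NH:8]C.C#[C:7][CH:6](C)C>>C[N:8](C)[CH:6](C)C.C#[CH:7]`. A class here gathers steps in which the same bonds change; in this step a carbon-hydrogen bond forms, a carbon-nitrogen bond forms, a carbon-carbon bond breaks and a hydrogen-nitrogen bond breaks; its fellow members are steps that start from two molecules, from a public data set, recomputed here. The class takes in which changing bonds share an atom and leaves out all else in a structure; in size the members go up to 10 non-hydrogen atoms.

What are the two molecules? The first, `C[NH:8]C`, is dimethylamine, a secondary amine: N8 bears two methyl groups and one hydrogen, H8. The second, `C#[C:7][CH:6](C)C`, is a terminal alkyne. Its carbon C7 is triply bonded to a terminal carbon that bears a hydrogen, and singly bonded to C6. C6 is the central carbon of an isopropyl group: it bears one hydrogen and two methyl groups. Both molecules are drawn neutral, with no formal charge on any atom.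

Which bonds change between the named atoms? On the amine, N8-H8 breaks. On the alkyne, C6-C7 breaks. Between the two molecules, C6-N8 forms and C7-H8 forms. Each of the four reacting atoms belongs to two of these changing bonds, and at the saddle point N8, H8, C7 and C6 form a ring of four atoms.

What is new in the products? The tertiary amine `C[CH:6](C)[N:8](C)C` holds the new C6-N8 bond: N8 now bears C6 beside its two methyl groups. The second product, `C#[CH:7]`, is ethyne, where C7 now bears the former H8.

The two barriers told here count from the separated molecules; in this class two molecules meet at the saddle point; all at B3LYP-D3(BJ)/def2-SVP, geometries and harmonic frequencies too, as ideal gases at 298.15 K and 1 atm each. To reach a free energy of activation the electronic barrier is corrected for zero-point energy, for thermal enthalpy and, through minus the temperature times its change, for entropy. The electronic barrier of this step, 86.6 kcal/mol, becomes 94.5 kcal/mol in free energy: the correction amounts to +7.9 kcal/mol. Two molecules become one unit at the saddle point, so free motion turns into vibration: the entropy term alone comes to +9.6 kcal/mol. Over 88 counted steps of the class: a median correction of +9.7 kcal/mol, +8.3 kcal/mol to +11.2 kcal/mol for four in five; this step's correction lies under that range. For a further step of the class: its electronic barrier plus 9.7 kcal/mol, margin 1.5 kcal/mol: enough in at least four of five counted steps. 86.6 kcal/mol plus 9.7 kcal/mol makes 96.3 kcal/mol; computed: 94.5 kcal/mol; the gap, 1.8 kcal/mol, lies outside the margin. This step's electronic barrier is better taken from ωB97M-V/def2-TZVP, which on the same geometries gives 93.8 kcal/mol.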